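`Br[C:9]#[N+:3][O-:6].C[C:7](C)=[CH:8]c1ccccc1Cl`

Question: what is meant by "the barrier" of this step, when one saddle point can be quoted as several numbers?

The ring in which the bonds change holds five atoms: O6, N3 and C9 from `[O-][N+]#CBr`, and C7 and C8 from `CC(C)=Cc1ccccc1Cl`. The whole step, with its labels, is drawn as `Br[C:9]#[N+:3][O-:6].C[C:7](C)=[CH:8]c1ccccc1Cl>>C[C:7]1(C)[O:6][N:3]=[C:9](Br)[C@H:8]1c1ccccc1Cl`. The step drawn here, read from left to right, is a 1,3-dipolar cycloaddition of a nitrile oxide to an alkene.

Read the partners atom by atom. C9 carries the bromine, N3 bears a formal positive charge and O6 a formal negative charge. C7 carries two methyl groups, while C8 carries a hydrogen and a benzene ring with a chlorine next to the point of attachment. Two bonds form, C9-C8 and O6-C7, and the five atoms close into a ring. C8-C7 drops to a single bond. C9-N3 is drawn triple on the left and double on the right.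

Three questions are open. How high is the saddle point? From which point is its height counted? How far does the number move when the same geometries go to other levels?

For all that comes next, energies are given in electronic energy at ωB97M-V/def2-TZVP//B3LYP-D3(BJ)/def2-SVP in the gas phase and a barrier is counted from the separated molecules, unless something else is named. The calculation gives this step a barrier of 9.3 kcal/mol above the separated molecules, in electronic energy at ωB97M-V/def2-TZVP//B3LYP-D3(BJ)/def2-SVP in the gas phase.

That count starts from one of two possible zeros. The other zero is the complex of the two partners, the minimum at the reactant end of the path. The same saddle point carries a barrier of 15.8 kcal/mol above the complex of the two partners, in electronic energy at ωB97M-V/def2-TZVP//B3LYP-D3(BJ)/def2-SVP in the gas phase.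

How far apart do the two zeros lie at the level of the geometries? Counted from the complex of the two partners the barrier in electronic energy at B3LYP-D3(BJ)/def2-SVP in the gas phase is 8.9 kcal/mol higher than counted from the separated molecules. The depth of the complex is no sharp number here: in a double-zeta basis close partners borrow each other's basis functions, and that lowers both the complex and the transition state by a few kcal/mol against the separated molecules.

Now the zero stays at the separated molecules, the geometries stay as they are, and the level of theory changes. With the saddle point and the minima on both sides kept as optimised at B3LYP-D3(BJ)/def2-SVP, the barrier in electronic energy above the separated molecules in the gas phase comes to 4.0 kcal/mol at B3LYP-D3(BJ)/def2-SVP, 8.7 kcal/mol at M06-2X/6-31G(d), 13.0 kcal/mol at M06-2X/def2-TZVP and 9.3 kcal/mol at ωB97M-V/def2-TZVP.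

What is the shift against the level of the geometries? Going from B3LYP-D3(BJ)/def2-SVP to M06-2X/6-31G(d)//B3LYP-D3(BJ)/def2-SVP, in electronic energy in the gas phase, raises the barrier, counted from the separated molecules, by 4.7 kcal/mol. In the same way, going from B3LYP-D3(BJ)/def2-SVP to M06-2X/def2-TZVP//B3LYP-D3(BJ)/def2-SVP, in electronic energy in the gas phase, raises the barrier, counted from the separated molecules, by 9.0 kcal/mol.

The path ends at the ring product `C[C:7]1(C)[O:6][N:3]=[C:9](Br)[C@H:8]1c1ccccc1Cl`, with the bromine still on C9.

The step shows a -44.7 kcal/mol reaction energy between the minima at the two ends of the path, in electronic energy at B3LYP-D3(BJ)/def2-SVP in the gas phase.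

The path has a -54.6 kcal/mol reaction energy between the minima at the two ends of the path, in electronic energy at ωB97M-V/def2-TZVP//B3LYP-D3(BJ)/def2-SVP in the gas phase.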